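`C[N:1]=[N+:9]=[N-:5].COC(OC)[CH:8]=[C:4](C)C`

The bonds to be made are N1-C4 and N5-C8 in the reaction `C[N:1]=[N+:9]=[N-:5].COC(OC)[CH:8]=[C:4](C)C>>COC(OC)[C@@H:8]1[N:5]=[N:9][N:1](C)[C:4]1(C)C`. No bond breaks as drawn. On the left, N1 carries the methyl group, N9 the formal positive charge and N5 the formal negative charge. C4 bears two methyl groups, and C8 bears a hydrogen and the dimethoxymethyl group. N1 joins C4 and N5 joins C8, so a ring closes through the three nitrogens and the two alkene carbons. The ring of the product counts five atoms, and the product carries no formal charge. C4-C8 drops to a single bond. N1-N9 drops to a single bond as well. As drawn, from left to right, this step is a 1,3-dipolar cycloaddition of an azide to an alkene.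

The saddle point of this step and the minima on both sides were optimised at B3LYP-D3(BJ)/def2-SVP in the gas phase. At the saddle point the reacting atoms form a ring of five atoms. Every other level is a single point on those optimised structures. How high does the saddle point stand above the separated molecules at each level? What does the reaction energy come to? And how far does each barrier lie from the barrier at the level of the geometry?

Energies are given in electronic energy at B3LYP-D3(BJ)/def2-SVP in the gas phase and a barrier is counted from the separated molecules, unless something else is named. The calculation gives the step a 12.8 kcal/mol barrier in electronic energy above the separated molecules at B3LYP-D3(BJ)/def2-SVP in the gas phase. For the two sides, the computed value is a -31.8 kcal/mol reaction energy in electronic energy between the separate, relaxed molecules of the two sides at B3LYP-D3(BJ)/def2-SVP in the gas phase.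

Next comes B3LYP-D3(BJ)/6-31G(d), which differs from the level of the geometry in its basis set alone. The single points yield a 12.4 kcal/mol barrier in electronic energy above the separated molecules at B3LYP-D3(BJ)/6-31G(d)//B3LYP-D3(BJ)/def2-SVP in the gas phase. The two sides are separated by a -31.9 kcal/mol reaction energy in electronic energy between the separate, relaxed molecules of the two sides at B3LYP-D3(BJ)/6-31G(d)//B3LYP-D3(BJ)/def2-SVP in the gas phase. With B3LYP-D3(BJ)/def2-SVP as the reference, B3LYP-D3(BJ)/6-31G(d)//B3LYP-D3(BJ)/def2-SVP moves the barrier, counted from the separated molecules, by no more than 0.4 kcal/mol, in electronic energy in the gas phase: the two values count as about the same.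

The basis set stays in place for the next level, B3LYP/6-31G(d). Its single points yield a 21.3 kcal/mol barrier in electronic energy above the separated molecules at B3LYP/6-31G(d)//B3LYP-D3(BJ)/def2-SVP in the gas phase. For the two sides, this calculation arrives at a -23.9 kcal/mol reaction energy in electronic energy between the separate, relaxed molecules of the two sides at B3LYP/6-31G(d)//B3LYP-D3(BJ)/def2-SVP in the gas phase. With B3LYP-D3(BJ)/def2-SVP as the reference, B3LYP/6-31G(d)//B3LYP-D3(BJ)/def2-SVP gives a barrier, counted from the separated molecules, that is 8.5 kcal/mol higher, in electronic energy in the gas phase.

The remaining set of single points assigns the step a 16.8 kcal/mol barrier in electronic energy above the separated molecules at ωB97X-D/def2-SVP//B3LYP-D3(BJ)/def2-SVP in the gas phase. The two sides come out with a -39.1 kcal/mol reaction energy in electronic energy between the separate, relaxed molecules of the two sides at ωB97X-D/def2-SVP//B3LYP-D3(BJ)/def2-SVP in the gas phase. With B3LYP-D3(BJ)/def2-SVP as the reference, ωB97X-D/def2-SVP//B3LYP-D3(BJ)/def2-SVP gives a barrier, counted from the separated molecules, that is 4.0 kcal/mol higher, in electronic energy in the gas phase.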